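`CC(C)/[CH:6]=[S+:3]/[O-:9].CC[C:2](C)=[CH2:5]>>CC[C@:2]1(C)[C@H:6](C(C)C)[S:3][O:9][CH2:5]1`

`CC(C)/[CH:6]=[S+:3]/[O-:9].C[C:2](C(F)(F)F)=[CH2:5]>>CC(C)[C@H:6]1[S:3][O:9][CH2:5][C@@:2]1(C)C(F)(F)F`

One class holds both reactions shown: taken from left to right as drawn, either one is a 1,3-dipolar cycloaddition of a sulfine (a thiocarbonyl oxide) to an alkene.

Same in both reactions: the left-hand sulfine, where C6 carries one hydrogen and an isopropyl group, C6 is double-bonded to S3, and S3 bears O9, drawn with a positive charge on S3 and a negative one on O9. Its partner in the ethyl member and in the trifluoromethyl member is an alkene with a methylene end, C5, double-bonded to C2, and C2 also carries a methyl group. The right-hand side of each reaction is one molecule, a five-membered ring running C2, C6, S3, O9, C5 and back to C2, with no formal charges. Two new bonds stand there that the left-hand side lacks: C6-C2 forms, and O9-C5 forms. C6-S3 drops to a single bond, and C2-C5 drops to a single bond. The one changed group is the remaining substituent on C2: an ethyl group in the ethyl member, a trifluoromethyl group in the trifluoromethyl member. On the left-hand side it sits directly on C2, an alkene carbon whose bonds change. On the right-hand side it is on C2 again, now a ring carbon joined to C6 and C5.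

Gas phase and electronic energy are common to the four reaction energies; at neither level is a structure relaxed again: reactants and products stand as optimised at B3LYP-D3(BJ)/def2-SVP; both reaction energies are defined alike: the difference between the separate, relaxed molecules of the two sides, with the left-hand side subtracted; reaction energies are ranked with their signs, the more negative being the lower, and not ranked at 1.0 kcal/mol or less apart.

At B3LYP/def2-SVP the reaction energy of the ethyl member is -28.3 kcal/mol and that of the trifluoromethyl member -29.6 kcal/mol: the trifluoromethyl member is lower in reaction energy by 1.3 kcal/mol.

For the reaction energy at B3LYP-D3(BJ)/def2-SVP the calculation returns -39.6 kcal/mol for the ethyl member and -40.7 kcal/mol for the trifluoromethyl member; the trifluoromethyl member's reaction energy is the lower of the two, by 1.1 kcal/mol.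

Run the trifluoromethyl member's reaction forwards and the ethyl member's backwards, on paper: the energy of that exchange is the trifluoromethyl member's reaction energy less the ethyl member's.

From B3LYP/def2-SVP to B3LYP-D3(BJ)/def2-SVP, -11.3 kcal/mol is the shift of the ethyl member's reaction energy and -11.1 kcal/mol that of the trifluoromethyl member's: the difference goes from -1.3 kcal/mol to -1.1 kcal/mol, a change of 0.2 kcal/mol.

For 480 pairs from 376 reactions of the class, a pair's difference changes by a median of 0.5 kcal/mol, against 9.4 kcal/mol for a reaction energy alone, both as sizes; in eight pairs out of ten the change is 1.2 kcal/mol or less; 372 pairs can be ranked at B3LYP/def2-SVP, and at B3LYP-D3(BJ)/def2-SVP the ranking is unchanged in 347, reversed in none and lost, as too close, in 25; this pair was itself counted.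

For one more pair from the class, carry the difference at B3LYP/def2-SVP over unchanged; eight times out of ten the difference at B3LYP-D3(BJ)/def2-SVP lies within 1.2 kcal/mol of that; of the 372 ranked pairs the ranking survives in 347; one reaction energy alone shifts by 9.4 kcal/mol in the median, at least double the 0.5 kcal/mol of a difference; what is measured is the change of level, not the error of either level.

In this pair the difference changes by 0.2 kcal/mol, within the rule's 1.2 kcal/mol; the ranking is the same both times: the trifluoromethyl member lies lower at B3LYP/def2-SVP and at B3LYP-D3(BJ)/def2-SVP.

How often such an estimate holds was counted on some computed cases of the class; for further cases it may hold less often.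

A basis as small as def2-SVP describes oxidised sulfur poorly. B3LYP-D3(BJ)/def2-SVP puts the reaction energies too low: on the same geometries ωB97M-V/def2-TZVP gives -31.3 kcal/mol for the ethyl member and -30.8 kcal/mol for the trifluoromethyl member. By those values the two reaction energies are too close to rank.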